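What has to be known before anything can be said about `Cc1cccc[n:9]1.C1C[CH:2]([Br:7])C1>>Cc1cccc[n+:9]1[CH:2]1CCC1.[Br-:7]`? The forecaster reasoned that N9 should attack C2 from the side opposite Br7. As drawn, from left to right, this step is a Menshutkin-type alkylation of an azine at nitrogen by an alkyl halide. Partner A is `Cc1cccc[n:9]1`, which bears N9, and partner B is `[Br:7][CH:2]1CCC1`, which bears C2 and Br7.

What can be read off the drawing comes next. N9 sits in a six-membered ring, with a methyl group on the ring carbon next to it. C2 carries Br7 and belongs to a four-membered ring, joined to two ring methylene carbons. The left side is neutral, and the right side shows a cation on nitrogen and a bromide anion. The N9-C2 bond forms and the C2-Br7 bond breaks.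

How high should the climb be? The forecaster reasoned that the two ring methylene groups next to C2 would stand in the way of the incoming nitrogen. The four-membered ring should resist any flattening of C2 on the way to the transition state. The methyl group beside N9 was thought to shield its lone pair. Bromide should leave readily, and N9 should be a reasonably good nucleophile. The forecaster judged that the obstacles on both partners would outweigh this and push the barrier up.

Where should the transition state sit? The forecaster reasoned that a shielded nucleophile and a carbon reluctant to flatten would displace it toward the product side. It expected C2-Br7 to be well stretched and N9-C2 to be fairly short already. The forecaster concluded that the transition state would be late.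

What has to be known now is what the optimised structures look like, and each bond needs a point of reference. Begin with the bond that must break, where the calculation has C2-Br7 measuring 1.99 Å at the reactant end of the path. How far has this bond stretched at the top of the climb? The optimised structure shows C2-Br7 measuring 2.65 Å at the transition state. The forecast of 2.50 Å for C2-Br7 came out 0.15 Å too short, which counts as a hit.

For the bond that forms, the product gives the yardstick, with N9-C2 measuring 1.49 Å at the product end of the path. The computed saddle point has N9-C2 measuring 2.38 Å at the transition state. The forecast of 2.05 Å for N9-C2 came out 0.33 Å too short.

What of the line through the three reacting atoms? The same structure has an angle N9-C2-Br7 of 154° at the transition state.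

Distances alone leave open how much bonding remains, and that has to be asked next. By bond order is meant the Wiberg bond order in the IAO basis, by charge the IAO charge, at B3LYP-D3(BJ)/ma-def2-SVP (with p functions on hydrogen). The transition state has a bond order of 0.23 for N9-C2 at the transition state alongside a bond order of 0.38 for C2-Br7. N9-C2 stands at 24% of its change in bond order, while C2-Br7 stands at 59% of its change in bond order. The two forming and breaking bonds have made 42% of their change in bond order on average. C2-Br7 is further along than N9-C2 at the transition state. The blind forecast that the transition state would be late does not hold: this is a central transition state.

Do the frontier orbitals of the separate partners single out one direction for the electrons? The gap from the HOMO of partner A to the LUMO of partner B at B3LYP-D3(BJ)/ma-def2-SVP (with p functions on hydrogen), 6.7 eV, and the gap from the HOMO of partner B to the LUMO of partner A at B3LYP-D3(BJ)/ma-def2-SVP (with p functions on hydrogen), 6.5 eV, are about the same. The charges have to answer instead, and each atom needs two values to mean anything. Br7 carries a charge of -0.16 e on Br7 at the reactant end of the path and then a charge of -0.71 e on Br7 at the transition state. C2 has a charge of -0.11 e on C2 at the reactant end of the path and then a charge of 0.11 e on C2 at the transition state. N9 shows a charge of -0.34 e on N9 at the reactant end of the path and then a charge of -0.24 e on N9 at the transition state. How much charge has crossed between the two molecules? Partner A has given up 0.19 e of charge at the transition state, and partner B has taken up 0.19 e of charge at the transition state.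

Does anything lie between the two ends of the path? The path runs in one stage.

What remains to be known is the energy. Energies are given in free energy (harmonic, 1 M) at ωB97M-V/def2-TZVP//B3LYP-D3(BJ)/ma-def2-SVP (with p functions on hydrogen) in a conductor-like polarizable continuum model of acetonitrile, unless something else is named, and a barrier is counted from the complex of the two partners; the geometries were optimised in that medium too. How do the two ends compare? The calculation assigns the step a reaction energy of -13.7 kcal/mol in free energy (harmonic, 1 M) between the minima at the two ends of the path at ωB97M-V/def2-TZVP//B3LYP-D3(BJ)/ma-def2-SVP (with p functions on hydrogen) in a conductor-like polarizable continuum model of acetonitrile.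

And how high is the climb itself? The step carries a barrier in free energy (harmonic, 1 M) above the complex of the two partners at ωB97M-V/def2-TZVP//B3LYP-D3(BJ)/ma-def2-SVP (with p functions on hydrogen) in a conductor-like polarizable continuum model of acetonitrile that comes to 26.9 kcal/mol. The blind forecast of 32.0 kcal/mol for the barrier in free energy (harmonic, 1 M) above the complex of the two partners at ωB97M-V/def2-TZVP//B3LYP-D3(BJ)/ma-def2-SVP (with p functions on hydrogen) in a conductor-like polarizable continuum model of acetonitrile came out 5.1 kcal/mol too high.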